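A synthetic chemist reads the drawing for what sits at the reacting atoms: `C=[C:3](C)[CH:8]=O.N/[CH:6]=[CH:4]\N>>C=[C:3](C)[C@@H:6](N)[C@@H:4](N)[CH:8]=O`. Methacrolein, `C=[C:3](C)[CH:8]=O`, carries three groups at C3: a methyl group, a methylene end joined by a double bond, and the aldehyde carbon C8. C8 bears the aldehyde oxygen and one hydrogen. Its partner, `N/[CH:6]=[CH:4]\N`, is ethene with one amino group on each carbon. C6 and C4 each bear an amino group and one hydrogen, and the two amino groups stand cis across the double bond as drawn. Steps of two public data sets, computed anew, with the same pattern of forming, breaking and order-changing bonds between the same elements make up its class.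

In this step, two carbon-carbon bonds form and one breaks. C3-C6 forms. C8-C4 forms. C3-C8 breaks. C4-C6 drops to a single bond. At the saddle point, the reacting atoms C3, C6, C4 and C8 form a ring of four atoms.

The methyl group, the methylene double bond, the aldehyde carbon-oxygen double bond and both amino groups stay as drawn. The product, `C=[C:3](C)[C@@H:6](N)[C@@H:4](N)[CH:8]=O`, is an open chain with no ring, and the two carbons of the diamine now stand between C3 and C8. C3 is still an alkene carbon, now joined to C6. C6 bears an amino group, one hydrogen, C3 and C4. C4 bears an amino group, one hydrogen, C6 and the aldehyde carbon C8. C6 and C4 are both drawn as stereocentres with a defined configuration.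

Geometries from B3LYP-D3(BJ)/def2-SVP; on them electronic energies in the gas phase, barriers from the separated molecules. Between M06-2X/def2-TZVP and ωB97M-V/def2-TZVP this step's barrier moves by -0.3 kcal/mol: from 47.1 kcal/mol to 46.8 kcal/mol. For that change the class's median is +0.1 kcal/mol over 189 steps computed alike; eight of ten lie between -1.0 kcal/mol and +1.5 kcal/mol; this step lies inside that span. A small median move, +0.1 kcal/mol: what counts on a next step of this class computed alike is the allowance, 1.4 kcal/mol around the barrier at M06-2X/def2-TZVP with the median added: it held in eight of ten or more of these steps. On this step itself 47.1 kcal/mol with the median added gives 47.2 kcal/mol, 0.4 kcal/mol from the 46.8 kcal/mol at ωB97M-V/def2-TZVP: within that allowance; without the median added the miss is 0.3 kcal/mol; this step is itself among the 189 steps counted.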